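`Br[c:5]1o[cH:9][cH:6][cH:3]1.CO/[CH:4]=[CH:2]/C#N`

Before any number, I look at what sits on the reacting atoms. In the furan ring, C5 carries the bromine and is joined to the ring oxygen. C9, the other carbon on that oxygen, carries a hydrogen. C3 and C6, the ring carbons next to them, carry hydrogens too. On the alkene, C4 holds the methoxy group and C2 holds the cyano group. The reaction as drawn is `Br[c:5]1o[cH:9][cH:6][cH:3]1.CO/[CH:4]=[CH:2]/C#N>>CO[C@@H:4]1[C@@:5]2(Br)O[C@H:9]([CH:6]=[CH:3]2)[C@H:2]1C#N`.

The step drawn here, read from left to right, is a Diels-Alder reaction.

Two bonds form, C5-C4 and C9-C2. C4-C2 drops to a single bond, as do C5-C3 and C6-C9, while C3-C6 rises to a double bond. The product has an oxygen bridge, with the bromine on the bridgehead carbon C5. This path is the exo one, with the cyano group as the reference.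

The forecaster reasoned that furan would be a poor diene because it would have to give up the stabilization of its ring. It thought the bromine on C5 would do little for the diene. The forecaster judged that the cyano group would activate the alkene moderately. It reasoned that the methoxy group would blunt that activation. The forecaster expected the reaction to run downhill in electronic energy. It reasoned that the two new sigma bonds would partly offset the lost ring stabilization.

Now for the height of the climb. From here on, the setting, unless another is named: electronic energy, ωB97M-V/def2-TZVP//B3LYP-D3(BJ)/def2-SVP, the gas phase, with a barrier measured from the separated molecules. The calculation puts this step at a barrier that comes to 24.7 kcal/mol above the separated molecules, in electronic energy at ωB97M-V/def2-TZVP//B3LYP-D3(BJ)/def2-SVP in the gas phase. On that height, the blind forecast of 21.0 kcal/mol for the barrier in electronic energy above the separated molecules at ωB97M-V/def2-TZVP//B3LYP-D3(BJ)/def2-SVP in the gas phase turned out 3.7 kcal/mol too low.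

A chemist planning a reaction will want other kinds of energy beside this one. Next comes a barrier that comes to 25.1 kcal/mol above the separated molecules, in electronic energy with zero-point energy at ωB97M-V/def2-TZVP//B3LYP-D3(BJ)/def2-SVP in the gas phase. Enthalpy gives a barrier that comes to 24.6 kcal/mol above the separated molecules, in enthalpy at ωB97M-V/def2-TZVP//B3LYP-D3(BJ)/def2-SVP in the gas phase.

The free energy of activation is the difference in free energy between the transition state and the starting molecules, the quantity that goes into a rate. The harmonic treatment yields a barrier that comes to 38.5 kcal/mol above the separated molecules, in free energy (harmonic, 1 atm) at ωB97M-V/def2-TZVP//B3LYP-D3(BJ)/def2-SVP in the gas phase. A separate handling of the low modes yields a barrier that comes to 39.0 kcal/mol above the separated molecules, in free energy (low modes after Grimme, 1 atm) at ωB97M-V/def2-TZVP//B3LYP-D3(BJ)/def2-SVP in the gas phase. The change of standard state then brings a barrier that comes to 37.1 kcal/mol above the separated molecules, in free energy (low modes after Grimme, 1 M) at ωB97M-V/def2-TZVP//B3LYP-D3(BJ)/def2-SVP in the gas phase.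

The count can also start elsewhere, because the two partners can first settle into a complex. From that minimum the computed climb is a barrier that comes to 28.4 kcal/mol above the complex of the two partners, in electronic energy at ωB97M-V/def2-TZVP//B3LYP-D3(BJ)/def2-SVP in the gas phase. The free-energy counterpart is a barrier that comes to 31.0 kcal/mol above the complex of the two partners, in free energy (low modes after Grimme, 1 M) at ωB97M-V/def2-TZVP//B3LYP-D3(BJ)/def2-SVP in the gas phase. Counted from the complex of the two partners the barrier in electronic energy at B3LYP-D3(BJ)/def2-SVP in the gas phase is 5.4 kcal/mol higher than counted from the separated molecules. One caution: in a basis of this size each partner borrows the other's basis functions once the two are close, which lowers the complex and the transition state by a few kcal/mol against the separated molecules (basis-set superposition).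

Now to where the step leads. The path has a 1.7 kcal/mol reaction energy between the minima at the two ends of the path, in electronic energy at B3LYP-D3(BJ)/def2-SVP in the gas phase. It also has a -6.0 kcal/mol reaction energy between the minima at the two ends of the path, in electronic energy at ωB97M-V/def2-TZVP//B3LYP-D3(BJ)/def2-SVP in the gas phase. The free molecules show a -9.7 kcal/mol reaction energy between the separate, relaxed molecules of the two sides, in electronic energy at ωB97M-V/def2-TZVP//B3LYP-D3(BJ)/def2-SVP in the gas phase. The blind forecast of -11.0 kcal/mol for the reaction energy in electronic energy between the separate, relaxed molecules of the two sides at ωB97M-V/def2-TZVP//B3LYP-D3(BJ)/def2-SVP in the gas phase turned out 1.3 kcal/mol too low, which counts as a hit.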